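`CC(C)(C1CC1)[C:2]#[CH:4].C1CO[BH:8]O1`

Two bonds have to be made, C2-B8 and C4-H8, and one has to be broken, B8-H8. The reaction as drawn is `CC(C)(C1CC1)[C:2]#[CH:4].C1CO[BH:8]O1>>CC(C)(C1CC1)[C:2](=[CH2:4])[B:8]1OCCO1`. As drawn, from left to right, this step is a hydroboration of an alkyne by a free monomeric borane, boron and hydrogen adding to one side over four centres.

On the left, C2 and C4 are the two carbons of the triple bond. C4 is the terminal carbon and carries one hydrogen. C2 is bonded to a quaternary carbon, which holds two methyl groups and a cyclopropyl ring. The second partner is a five-membered ring of B8, two oxygens and two methylene carbons, and B8 carries H8.

On the right, B8 stands on C2 with its ring intact, and the former H8 stands on C4, which now carries two hydrogens and is a terminal methylene end. C2-C4, drawn triple on the left, is drawn double on the right. The cyclopropyl ring and the two methyl groups are drawn alike on both sides. Boron goes to the inner carbon of the alkyne, and the hydrogen it carried goes to the outer one.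

The four atoms to follow are C2, C4, B8 and H8, and each bond named so far joins two of them. In what comes, unless the sentence names something else, read every energy as electronic energy at B3LYP-D3(BJ)/def2-SVP in the gas phase and every barrier as measured from the complex of the two partners. Throughout, by bond order is meant the Wiberg bond order in the IAO basis, by charge the IAO charge.

Where do C2, B8, C4 and H8 stand on the climb? In the calculation, 27% into the stretch of the path in which the bonds change, the electronic energy at B3LYP-D3(BJ)/def2-SVP in the gas phase stands at 27.8 kcal/mol above the complex of the two partners; C2-B8 is 2.18 Å long (bond order 0.22), C4-H8 is 2.17 Å long (0.01), B8-H8 is 1.21 Å long (0.89).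

Where does the transition state lie? The transition state is reached at 54% of the stretch of the path in which the bonds change.

How high is it above the complex of the two partners? This step has a barrier that comes to 36.5 kcal/mol in electronic energy above the complex of the two partners at B3LYP-D3(BJ)/def2-SVP in the gas phase. A second calculation on the same structures gives a barrier that comes to 38.5 kcal/mol in electronic energy above the complex of the two partners at ωB97M-V/def2-TZVP//B3LYP-D3(BJ)/def2-SVP in the gas phase.

How far have the three changing bonds come at that point? Computed, at the transition state the three forming and breaking bonds stand, on average, at 33% of their change in bond order; under 40% counts as early and over 60% as late, so it is early; the per cent of the stretch measures something else, the place on the way.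

The path runs in one stage. And where do H8, B8 and C4 stand beyond the transition state? In the computed path, 100% into the stretch of the path in which the bonds change, the electronic energy at B3LYP-D3(BJ)/def2-SVP in the gas phase stands at 9.9 kcal/mol below the complex of the two partners; C2-B8 is 1.51 Å long (bond order 0.93), C4-H8 is 1.11 Å long (0.90), B8-H8 is 2.01 Å long (0.04).

The path goes on beyond the point at 100% of that stretch: the energy there is still 31.9 kcal/mol above the minimum at the product end of the path. The step carries a -41.8 kcal/mol reaction energy in electronic energy between the minima at the two ends of the path at B3LYP-D3(BJ)/def2-SVP in the gas phase.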